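`COC(=O)c1ccc([C:1]#[C:3][CH2:6][O:4][S@@:8](C)=O)cc1`

The ring in which the bonds change has five atoms at the saddle point, C1, C3, C6, O4 and S8, and they are the labelled atoms of the reaction `COC(=O)c1ccc([C:1]#[C:3][CH2:6][O:4][S@@:8](C)=O)cc1>>COC(=O)c1ccc([C:1](=[C:3]=[CH2:6])[S@:8](C)(=O)=[O:4])cc1`. As drawn, from left to right, this step is a [2,3] rearrangement of a propargyl sulfinate to an allenyl sulfone.

The reactant is a methyl benzoate with a substituted alkyne in the para position of its benzene ring. C1 is the alkyne carbon bonded to that ring, and C3 is its partner across the triple bond. C3 is bonded to C6, a methylene carbon with two hydrogens. C6 carries O4, the oxygen of the sulfinate ester that links the chain to sulfur, and O4 is singly bonded to S8. S8 is a stereocentre as drawn: its neighbours are O4, a methyl group and another oxygen, which is doubly bonded. The chain from C1 to S8 runs through C3, C6 and O4, and the reactant has no bond between its two ends.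

Between those ends, C1-S8 forms as a new bond, and C6-O4 breaks. C1-C3 goes from a triple bond to a double bond. C3-C6 rises to a double bond, and O4-S8 rises to a double bond as well. New in the product is the allene: C1 now bears the aryl ring and the sulfonyl sulfur, C3 is the middle carbon, and C6 is the methylene end. S8 now bears C1, the methyl group and two doubly bonded oxygens, one of them O4.

In this class one molecule passes through the saddle point; level, geometries and harmonic frequencies: B3LYP-D3(BJ)/def2-SVP; an ideal gas, 298.15 K, 1 atm; barriers count from the reactant at its lowest located minimum. To reach a free energy of activation the electronic barrier is corrected for zero-point energy, for thermal enthalpy and, through minus the temperature times its change, for entropy. A correction of +2.3 kcal/mol leads from this step's barrier of 33.5 kcal/mol in electronic energy to 35.8 kcal/mol in free energy. +1.6 kcal/mol is the median correction over 30 of the class's steps, and 0.0 kcal/mol to +2.3 kcal/mol holds four in five of them; the step told here lies at the upper end of that range. An estimate for a further step of the class: its electronic barrier and 1.6 kcal/mol on top, give or take 1.6 kcal/mol; at least four counted steps in five bear that out. Checked on this step itself: 35.1 kcal/mol from the rule, 35.8 kcal/mol from the calculation, a distance of 0.7 kcal/mol, inside the margin. A basis as small as def2-SVP describes oxidised sulfur poorly. B3LYP-D3(BJ)/def2-SVP puts this step's electronic barrier too high: on the same geometries ωB97M-V/def2-TZVP gives 27.7 kcal/mol.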